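The path begins at its reactant end, before any bond has started to change, and the change that it carries is drawn as `C[C:1]1=[C:8](c2ccc(F)cc2)[CH2:3][O:5][S@@:7](=O)[CH2:4]1>>C[C:1]([C:8](c1ccc(F)cc1)=[CH2:3])=[CH2:4].O=[S:7]=[O:5]`. The step drawn here, read from left to right, is a retro-hetero-Diels-Alder loss of sulfur dioxide from a sultine to a diene. At this end stands the sultine `C[C:1]1=[C:8](c2ccc(F)cc2)[CH2:3][O:5][S@@:7](=O)[CH2:4]1`. Its ring holds six atoms, read round in order as C1, C8, C3, O5, S7 and C4. Sulfur and oxygen sit next to each other in this ring: C3 is joined to O5, O5 to S7, and S7 to C4, so the sulfur carries one ring oxygen and one ring carbon. S7 also bears a further oxygen outside the ring, drawn with a double bond, and it is drawn with a defined configuration. The one carbon-carbon double bond of the ring lies between C1 and C8. C1 bears a methyl group, and C8 bears a para-fluorophenyl group. C3 and C4 are methylene carbons that carry nothing but their two hydrogens. Each of them links a heteroatom of the ring to an alkene carbon: C3 joins O5 to C8, and C4 joins S7 to C1.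

Two bonds break in this step: C4-S7 and C3-O5. These are the two ring bonds that tie the sulfur-oxygen unit to the carbon chain. With both gone, the sulfur atom leaves with O5 and its outer oxygen as sulfur dioxide, `O=[S:7]=[O:5]`, and O5-S7 rises to a double bond. The four carbons stay behind as a chain running C4, C1, C8, C3, and the bonding along that chain is rearranged. C4-C1 rises to a double bond. C8-C3 rises to a double bond. C1-C8 drops to a single bond. The carbon product is the diene `[CH2:4]=[C:1](C)[C:8](=[CH2:3])c1ccc(F)cc1`. Its two methylene ends are C3 and C4, and its two inner carbons, C1 and C8, still carry the methyl and para-fluorophenyl groups. The bonds to these two groups stand outside the changes of the step.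

How far a bond has come means the share that it has made of its change in Wiberg bond order between the path's two ends; energies are electronic, at B3LYP-D3(BJ)/def2-SVP, in the gas phase, counted from the minimum at the reactant end of the path. The step has a barrier of 15.6 kcal/mol and a reaction energy of +5.4 kcal/mol. At the saddle point C4-S7 measures 2.21 Å (bond order 0.46) and C3-O5 measures 2.00 Å (bond order 0.38). On the mean the two breaking bonds have come 54% of their way at the saddle point; the 134 steps of its class computed alike show a median of 55%, eight of ten between 52% and 57%: this step lies inside that span. Up to a reaction energy of +6.8 kcal/mol, their median, these steps make up the less uphill half, with saddle points at a median of 54%; the other half at 56%: in this class the bonds have come less far at the saddle points of the less uphill steps; this step is of the less uphill half. From class to class: of the 159 classes computed alike, the third whose median reaction energies are the most downhill (-108.0 kcal/mol to -34.6 kcal/mol) has its classes' saddle points at a median of 26%, the middle third 39%, the third at the uphill end (-9.5 kcal/mol to +38.3 kcal/mol) 51%; this step's class, at +6.8 kcal/mol, is of the last third; for related steps textbooks know this direction, the more downhill the earlier the saddle point, as the Hammond postulate. In this step's class the bonds have come within 3 points of the class's median in eight of ten or more of the steps: so much to allow for on a next step of the class; less far the less uphill that next step is.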